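Which bonds have to be made and changed when the two molecules of `C1CC1[N+:5](=[CH2:3])[O-:4].Fc1cc(F)cc([C:9]#[N:1])c1>>Fc1cc(F)cc([C:9]2=[N:1][CH2:3][N:5](C3CC3)[O:4]2)c1` combine, and what barrier does the step carry?

The step drawn here, read from left to right, is a 1,3-dipolar cycloaddition of a nitrone to a nitrile.

Two bonds have to be made, C3-N1 and O4-C9. C3-N5 drops to a single bond, and N1-C9 drops to a double bond. No bond drawn in the reactants is lost.

The nitrone `[CH2:3]=[N+:5]([O-:4])C1CC1` supplies a chain of three reacting atoms: C3, N5 and O4. C3 is a methylene carbon, bearing two hydrogens and joined to N5 by a double bond. N5 carries the formal positive charge and, as its third substituent, a cyclopropyl group, a three-membered carbon ring attached through one of its carbons. O4 is joined to N5 by a single bond and carries the formal negative charge.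

The nitrile `[N:1]#[C:9]c1cc(F)cc(F)c1` supplies the other two reacting atoms, C9 and N1, the carbon and the nitrogen of its cyano group. N1 is bonded to C9 alone. C9 is attached to a benzene ring that bears two fluorine atoms, each meta to the cyano group and meta to the other fluorine.

The new bonds join the two ends of the nitrone chain to the two atoms of the cyano group: C3 bonds to N1, and O4 bonds to C9. The product `Fc1cc(F)cc([C:9]2=[N:1][CH2:3][N:5](C3CC3)[O:4]2)c1` holds a new five-membered ring of O4, C9, N1, C3 and N5, with both formal charges gone; C9 bears the difluorophenyl ring and N5 the cyclopropyl group.

Both barriers are electronic energies in the gas phase, counted from the separated molecules, on geometries from B3LYP-D3(BJ)/def2-SVP. +3.1 kcal/mol: by so much this step's barrier moves from B3LYP-D3(BJ)/def2-SVP, 8.6 kcal/mol, to ωB97M-V/def2-TZVP, 11.7 kcal/mol. Eight of ten of the 49 steps of its class computed alike show a move between +1.3 kcal/mol and +4.0 kcal/mol, with a median of +3.2 kcal/mol: this step lies inside that span. The barrier at B3LYP-D3(BJ)/def2-SVP with the class's median added came within 1.9 kcal/mol of the barrier at ωB97M-V/def2-TZVP in eight of ten or more of these steps: allow for as much on a next step of the class. For this step too the sum came within the allowance: 11.8 kcal/mol, 0.1 kcal/mol from its barrier at ωB97M-V/def2-TZVP; without the median added the miss is 3.1 kcal/mol; this step is itself among the 49 steps counted.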